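`FC(F)(F)c1ccc([N:9]=[N+:8]=[N-:1])cc1.CNC(=O)[CH:4]=[CH2:2]`

N9 carries a benzene ring, with a trifluoromethyl group at the ring position opposite N9. C4 carries the carbonyl carbon of a secondary amide whose nitrogen bears a methyl group, and C2 is a methylene end. The step as drawn is `FC(F)(F)c1ccc([N:9]=[N+:8]=[N-:1])cc1.CNC(=O)[CH:4]=[CH2:2]>>CNC(=O)[C@H:4]1[N:1]=[N:8][N:9](c2ccc(C(F)(F)F)cc2)[CH2:2]1`.

The step drawn here, read from left to right, is a 1,3-dipolar cycloaddition of an azide to an alkene.

What stands on each side? On the left are two molecules: the aryl azide, whose chain of three nitrogens runs from N9 through N8 to the terminal N1, and the acrylamide, whose alkene is C2-C4. On the right is one molecule, a triazoline, with a five-membered ring of three adjacent nitrogens and two carbons.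

Which bonds are new? Two bonds form: N9-C2 and N1-C4. The nitrogen holding the benzene ring joins the methylene end, and the terminal nitrogen joins the carbon holding the amide.

Which bonds are gone? The drawing breaks no bond outright. C2-C4 drops to a single bond, and N9-N8 drops to a single bond. The formal charges of the azide, plus on N8 and minus on N1, have no counterpart in the product.

What is new at the reacting carbons? C4, an alkene carbon on the left, is a stereocentre on the right, drawn with one defined configuration.

A reaction energy here is the product side's energy less the reactant side's, taken between the separate, relaxed molecules of the two sides; the geometries, the harmonic frequencies and the energies all come from one level, B3LYP-D3(BJ)/def2-SVP in the gas phase; throughout this class two molecules become one; free energies are for ideal gases at 298.15 K, each species at 1 atm.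

In electronic energy the reaction energy is -32.0 kcal/mol, in free energy -14.4 kcal/mol: this step's correction comes to +17.6 kcal/mol.

Two molecules end as one, so free motion has turned into vibration: the entropy term alone comes to +14.3 kcal/mol; the rest of the correction, +3.3 kcal/mol, is zero-point energy and thermal enthalpy.

Class aside, over 22,021 computed steps in which two molecules become one, none larger than 28 non-hydrogen atoms, +18.1 kcal/mol is the median correction, and from +16.1 kcal/mol to +19.7 kcal/mol lie four in five; so a step of no known class is estimated by its electronic reaction energy plus 18.1 kcal/mol, with 2.0 kcal/mol as the margin. That count is mostly of cycloadditions, though, and a whole class of any kind can lie outside its margin, often at about 15 kcal/mol.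

Narrowed to this class (636 counted steps) the median correction is +17.5 kcal/mol and four in five fall between +16.6 kcal/mol and +18.5 kcal/mol; this step's own correction lies inside that range.

With the class known, add 17.5 kcal/mol to a further step's electronic reaction energy to get the one in free energy, with a margin of 1.0 kcal/mol, that range's farthest reach from its median; it is the correction's spread that the margin measures: how accurate the reaction energy is at this level is another matter.

For this step the coarser estimate is -13.9 kcal/mol, the computed value -14.4 kcal/mol: 0.5 kcal/mol away, inside the coarser rule's margin of 2.0 kcal/mol.

Worked with the class's median, -32.0 kcal/mol plus 17.5 kcal/mol comes to -14.5 kcal/mol, 0.1 kcal/mol from the computed -14.4 kcal/mol, inside the class's margin of 1.0 kcal/mol; the nearer estimate is the class's.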